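Reading the drawing from left to right, here is the whole step: `C[SiH2:6][CH2:7]/[CH:8]=[CH:3]/[N+](=O)[O-]>>C[SiH2:6][C@@H:3]([N+](=O)[O-])[CH:8]=[CH2:7]`. On the left, Si6 carries a methyl group and two hydrogens, and it sits on the methylene carbon C7. C7 is joined to C8, and C8 is doubly bonded to C3, which bears the nitro group. On the right, Si6 sits on C3, so C3 now carries silicon, the nitro group, one hydrogen and C8, and as drawn it is a stereocentre. C8 is doubly bonded to C7, now a methylene end. The methyl group and the two hydrogens stay on silicon, and the nitro group stays on C3. It is one molecule in and one molecule out, with the same atoms on both sides.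

As drawn, from left to right, this step is a 1,3-silyl shift of an allylsilane.

Reading the bonds off the two structures, the Si6-C3 bond forms, the Si6-C7 bond breaks, C7-C8 rises to a double bond and C8-C3 drops to a single bond. Anyone planning around this step wants to know a few things. What does it cost to carry silicon across from C7 to C3? How far does that figure differ from one level of theory to another, with the structures held as they are? And what energy separates the two ends of the path?

The saddle point and the minima on both sides were optimised at B3LYP-D3(BJ)/def2-SVP, and every other level here is a single point on those geometries. For the numbers, what follows is electronic energy at B3LYP-D3(BJ)/def2-SVP in the gas phase wherever nothing else is named, with each barrier counted from the reactant at its lowest located minimum.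

Begin with what each change of level does to the barrier of this one step. Going from B3LYP-D3(BJ)/def2-SVP to M06-2X/6-311+G(d,p)//B3LYP-D3(BJ)/def2-SVP, in electronic energy in the gas phase, lowers the barrier, counted from the reactant at its lowest located minimum, by 1.7 kcal/mol. Next in line, going from B3LYP-D3(BJ)/def2-SVP to M06-2X/def2-TZVP//B3LYP-D3(BJ)/def2-SVP, in electronic energy in the gas phase, lowers the barrier, counted from the reactant at its lowest located minimum, by 2.5 kcal/mol. With the basis set left as it stood, going from B3LYP-D3(BJ)/def2-SVP to PBE0-D3(BJ)/def2-SVP//B3LYP-D3(BJ)/def2-SVP, in electronic energy in the gas phase, lowers the barrier, counted from the reactant at its lowest located minimum, by 1.5 kcal/mol.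

So what does carrying silicon across cost in plain figures? The barrier in electronic energy above the reactant at its lowest located minimum in the gas phase, always with the saddle point and the minima on both sides as optimised at B3LYP-D3(BJ)/def2-SVP, comes to 42.6 kcal/mol at B3LYP-D3(BJ)/def2-SVP, 41.6 kcal/mol at B3LYP-D3(BJ)/def2-TZVP, 40.9 kcal/mol at M06-2X/6-311+G(d,p), 40.1 kcal/mol at M06-2X/def2-TZVP and 41.1 kcal/mol at PBE0-D3(BJ)/def2-SVP.

Now the two ends of the path, reactant and product, taken through the levels in that same order. The calculation starts from a 2.9 kcal/mol reaction energy in electronic energy between the reactant and the product, each at its lowest located minimum at B3LYP-D3(BJ)/def2-SVP in the gas phase. Next stands a 3.3 kcal/mol reaction energy in electronic energy between the reactant and the product, each at its lowest located minimum at B3LYP-D3(BJ)/def2-TZVP//B3LYP-D3(BJ)/def2-SVP in the gas phase. The step then carries a 1.4 kcal/mol reaction energy in electronic energy between the reactant and the product, each at its lowest located minimum at M06-2X/6-311+G(d,p)//B3LYP-D3(BJ)/def2-SVP in the gas phase. Beside it comes a 2.1 kcal/mol reaction energy in electronic energy between the reactant and the product, each at its lowest located minimum at M06-2X/def2-TZVP//B3LYP-D3(BJ)/def2-SVP in the gas phase. The final entry is a 3.5 kcal/mol reaction energy in electronic energy between the reactant and the product, each at its lowest located minimum at PBE0-D3(BJ)/def2-SVP//B3LYP-D3(BJ)/def2-SVP in the gas phase.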